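In `[H]/[N:2]=[C:3](/[N:8]=[CH:9]\[NH2:6])[C:1](C)=N` the carbon C3 carries three things: the imine nitrogen N2, the nitrogen N8, and the carbon C1. C1 in turn bears a methyl group and an imine nitrogen of its own. N8 is double-bonded to C9, and C9 holds the amino nitrogen N6, one of whose hydrogens is H6.

What has to happen to reach `[H]/N=[CH:1]\C` and `[H]/[N:6]=[CH:9]/[N:8]=[C:3]=[NH:2]`? H6 ends up on C1, so C1-H6 forms and N6-H6 breaks. The two fragments part at the carbon-carbon link, so C3-C1 breaks. In the drawn product N6-C9 rises to a double bond, C9-N8 drops to a single bond and C3-N8 rises to a double bond. C3 then stands between two double bonds, to N8 and to N2.

How are the reacting atoms arranged at the saddle point? Six of the seven named atoms form a ring there: C1, H6, N6, C9, N8 and C3. N2 lies outside that ring, attached to C3.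

On what footing do the energies stand? For everything below, the level is B3LYP-D3(BJ)/def2-SVP in the gas phase and the energies are given in electronic energy, unless something else is named; a barrier is counted from the minimum at the reactant end of the path. The saddle point and the minima on both sides of it were optimised at that level, and each other level is a single point on those structures.

How high is the barrier at the level of the geometries, and what do the other levels give for the same saddle point? In answer, with the saddle point and the minima on both sides kept as optimised at B3LYP-D3(BJ)/def2-SVP, the barrier in electronic energy above the minimum at the reactant end of the path in the gas phase comes to 60.3 kcal/mol at B3LYP-D3(BJ)/def2-SVP, 60.7 kcal/mol at B3LYP/def2-SVP and 65.5 kcal/mol at ωB97M-V/def2-TZVP.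

What does the step cost or return between its two end minima? The geometry's own level yields a reaction energy in electronic energy between the minima at the two ends of the path at B3LYP-D3(BJ)/def2-SVP in the gas phase that comes to 12.9 kcal/mol. Next comes a reaction energy in electronic energy between the minima at the two ends of the path at B3LYP/def2-SVP//B3LYP-D3(BJ)/def2-SVP in the gas phase that comes to 10.3 kcal/mol. The third value is a reaction energy in electronic energy between the minima at the two ends of the path at ωB97M-V/def2-TZVP//B3LYP-D3(BJ)/def2-SVP in the gas phase that comes to 15.9 kcal/mol.

How does each barrier stand against that of the geometry's own level? Taking the levels in the same order, going from B3LYP-D3(BJ)/def2-SVP to B3LYP/def2-SVP//B3LYP-D3(BJ)/def2-SVP, in electronic energy in the gas phase, moves the barrier, counted from the minimum at the reactant end of the path, by 0.4 kcal/mol, which counts as about the same. For the remaining level, going from B3LYP-D3(BJ)/def2-SVP to ωB97M-V/def2-TZVP//B3LYP-D3(BJ)/def2-SVP, in electronic energy in the gas phase, raises the barrier, counted from the minimum at the reactant end of the path, by 5.2 kcal/mol.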